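All four paths start from the same two molecules and end in the same kind of ring. The diene is `CC[C:4]([CH:5]=[CH2:1])=[CH2:6]`, with an ethyl group on C4, and its partner is `C/[CH:3]=[CH:7]/[N+](=O)[O-]`, with a methyl group on C3 and a nitro group on C7. The two methylene ends of the diene, C1 and C6, each take up one carbon of the partner. Whatever the path, two new carbon-carbon bonds form and a ring of six carbons closes. In the same step C5-C4 rises to a double bond, while C1-C5, C4-C6 and C3-C7 each drop to a single bond. The ethyl group stays on C4, now a ring carbon of the new double bond.

The fork lies in which end meets which. On the para paths C1-C7 forms and C6-C3 forms, as in `CC[C:4]([CH:5]=[CH2:1])=[CH2:6].C/[CH:3]=[CH:7]/[N+](=O)[O-]>>CC[C:4]1=[CH:5][CH2:1][C@H:7]([N+](=O)[O-])[C@@H:3](C)[CH2:6]1`. On the meta paths the pairing is crossed: C1-C3 forms and C6-C7 forms, as in `CC[C:4]([CH:5]=[CH2:1])=[CH2:6].C/[CH:3]=[CH:7]/[N+](=O)[O-]>>CC[C:4]1=[CH:5][CH2:1][C@H:3](C)[C@@H:7]([N+](=O)[O-])[CH2:6]1`. Each pairing then goes by two names, endo and exo, with the same bonds changing and the reacting atoms in a ring of six atoms at the transition state. The para pair leads to `CCC1=CC[C@H]([N+](=O)[O-])[C@@H](C)C1` on the endo path and `CCC1=CC[C@@H]([N+](=O)[O-])[C@H](C)C1` on the exo path; the meta pair leads to `CCC1=CC[C@H](C)[C@@H]([N+](=O)[O-])C1` on both. The para products as drawn are mirror images, but the hand shown is arbitrary: each path, para or meta, gives both enantiomers of its product.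

Anyone planning to make this ring has three things to ask. How far have the two new bonds come at each transition state? How high is each barrier? And what does the endo or exo name change within a pairing?

Wherever a bond's progress comes up, the charges are IAO charges and the bond orders are of Wiberg's kind, in the IAO basis, at B3LYP-D3(BJ)/def2-SVP. Take the endo para path. Its optimised transition state has lengths of 2.43 Å for C1-C7 and 2.12 Å for C6-C3 at the transition state of the endo para path. Its exo partner, making the same pair of bonds, has lengths of 2.42 Å for C1-C7 and 2.11 Å for C6-C3 at the transition state of the exo para path. The meta pair has the crossed bonds: the exo meta structure shows lengths of 2.14 Å for C1-C3 and 2.39 Å for C6-C7 at the transition state of the exo meta path, and the endo meta structure shows lengths of 2.15 Å for C1-C3 and 2.38 Å for C6-C7 at the transition state of the endo meta path.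

Now the heights. Energies are given in electronic energy at ωB97M-V/def2-TZVP//B3LYP-D3(BJ)/def2-SVP in the gas phase, unless something else is named, and a barrier is counted from the separated molecules. The endo para path has a 16.6 kcal/mol barrier in electronic energy above the separated molecules at ωB97M-V/def2-TZVP//B3LYP-D3(BJ)/def2-SVP in the gas phase on the endo para path. The exo para path comes to a 16.8 kcal/mol barrier in electronic energy above the separated molecules at ωB97M-V/def2-TZVP//B3LYP-D3(BJ)/def2-SVP in the gas phase on the exo para path. The exo meta path shows a 17.8 kcal/mol barrier in electronic energy above the separated molecules at ωB97M-V/def2-TZVP//B3LYP-D3(BJ)/def2-SVP in the gas phase on the exo meta path. The endo meta path has a 16.9 kcal/mol barrier in electronic energy above the separated molecules at ωB97M-V/def2-TZVP//B3LYP-D3(BJ)/def2-SVP in the gas phase on the endo meta path.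

Within the para pair, the barrier in electronic energy above the separated molecules at ωB97M-V/def2-TZVP//B3LYP-D3(BJ)/def2-SVP in the gas phase of the endo para path and that of the exo para path lie 0.2 kcal/mol apart, which counts as about the same. For the verdict, the endo para path and the exo para path lie too close to name a winner. Across the two pairings, the barrier in electronic energy above the separated molecules at ωB97M-V/def2-TZVP//B3LYP-D3(BJ)/def2-SVP in the gas phase on the endo meta path, 16.9 kcal/mol, and that on the exo para path, 16.8 kcal/mol, are about the same. Across the same divide, going from the exo meta path to the endo para path lowers the barrier in electronic energy above the separated molecules at ωB97M-V/def2-TZVP//B3LYP-D3(BJ)/def2-SVP in the gas phase by 1.2 kcal/mol, from 17.8 kcal/mol to 16.6 kcal/mol. At the product end, in rising order of the reaction energy in electronic energy between the separate, relaxed molecules of the two sides at ωB97M-V/def2-TZVP//B3LYP-D3(BJ)/def2-SVP in the gas phase: the endo meta path, -50.1 kcal/mol, and the exo meta path, -50.1 kcal/mol, and the endo para path, -49.9 kcal/mol, and the exo para path, -49.9 kcal/mol, about the same.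

What then tells these transition states apart? Start with the question of which new bond has come further in each. On the para side, at the transition state of the endo para path, C1-C7 is less advanced than C6-C3, and at the transition state of the exo para path, C1-C7 is less advanced than C6-C3. In distances, C6-C3 at the transition state of the endo para path, 2.12 Å, is shorter than C1-C7, 2.43 Å, and C6-C3 at the transition state of the exo para path, 2.11 Å, is shorter than C1-C7, 2.42 Å. On the meta side, C6-C7 at the transition state of the exo meta path, 2.39 Å, is longer than C1-C3, 2.14 Å, and C6-C7 at the transition state of the endo meta path, 2.38 Å, is longer than C1-C3, 2.15 Å.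

What charge do the two carbons of the partner carry at these structures? The endo para structure has -0.13 e on C7 at the transition state of the endo para path and -0.09 e on C3. The endo meta structure has -0.10 e on C3 at the transition state of the endo meta path and -0.12 e on C7.

Where do the four structures sit on the way from the separated molecules to the ring? The transition state is early in all four paths.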